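In `[CH:8]#[CH:2].c1coc([S:5][OH:9])c1>>c1coc([S@@:5]([CH:2]=[CH2:8])=[O:9])c1`, the bonds to be made are C8-H9 and C2-S5, and the bond to be broken is O9-H9.

As drawn, from left to right, this step is a syn addition of a sulfenic acid to an alkyne over five centres, giving the vinyl sulfoxide.

What are the two molecules? Ethyne, `[CH:8]#[CH:2]`, has C2 and C8 joined by a triple bond, and each of these carbons carries one hydrogen of its own. The partner, `[OH:9][S:5]c1ccco1`, is a furan with sulfur on a ring carbon next to the ring oxygen; S5 is bonded to that carbon and to O9, and O9 carries H9.

Where does each atom end up? H9 passes from O9 to C8, which then carries two hydrogens at the end of the vinyl group. C2 carries one hydrogen and S5. C8-C2 is drawn double in `[CH2:8]=[CH:2][S@@:5](=[O:9])c1ccco1`. S5-O9 rises to a double bond, and S5 there bears the furan ring, C2 and O9, as a stereocentre drawn in one configuration.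

The zero of every barrier is the separated molecules; barriers are told in electronic energy, at B3LYP-D3(BJ)/def2-SVP; a solvent model enters by single points alone, on the geometries optimised in the gas phase.

This step's barrier stands at 12.0 kcal/mol in the gas phase and at 14.3 kcal/mol in a conductor-like polarizable continuum model of toluene; that makes a shift of +2.3 kcal/mol.

Across the 338 steps counted in this class, this change of medium moves the barrier by +1.8 kcal/mol in the median; +1.4 kcal/mol to +2.1 kcal/mol covers eight of ten steps; this step, itself counted, lies above that span.

With a further step of the class in view, to get the barrier in the conductor-like model of toluene, add 1.8 kcal/mol to the one in the gas phase, plus or minus 0.4 kcal/mol (so far does the span reach from its median); what the margin covers is the shift's spread among the counted steps, not a model's error.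

This step's barrier by the rule is 12.0 kcal/mol plus 1.8 kcal/mol, which is 13.8 kcal/mol; in the conductor-like model of toluene the calculation finds 14.3 kcal/mol, a distance of 0.5 kcal/mol, outside the margin; had nothing been added, 2.3 kcal/mol would lie between the two.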